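`COC(=O)[C:10]1=[C:4](c2ncco2)[N:7](C)[C:6](=[O:9])[C:5]1=[O:8]`

I start with what both reactions share. Each has a five-membered ring of C10, C4, N7, C6 and C5, with a methyl group on N7, oxo groups on C6 and C5, and a methyl ester on C10. One member, the oxazol-2-yl one, is drawn in full: `COC(=O)[C:10]1=[C:4](c2ncco2)[N:7](C)[C:6](=[O:9])[C:5]1=[O:8]>>COC(=O)[C:10](/[C:4](c1ncco1)=[N:7]/C)=[C:5]=[O:8].[C-:6]#[O+:9]`.

I read the bonds off that drawing. Two bonds break: N7-C6 and C6-C5. C6 leaves with O9 as carbon monoxide, and the ring opens to a chain. N7-C4 rises to a double bond. C10-C4 drops to a single bond. C5-C10 rises to a double bond. C6-O9 rises to a triple bond.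

Now the other reactant: `COC(=O)[C:10]1=[C:4](c2ccccc2F)[N:7](C)[C:6](=[O:9])[C:5]1=[O:8]`. Here C4 carries 2-fluorophenyl. In the first reactant it carries oxazol-2-yl. That is the one change.

Where does it sit? C4 keeps its neighbours, and no bond to it breaks. Its two ring bonds do change, so the group stands on a reacting atom. C4 is also bonded to N7, which loses C6.

Two questions, then. What does this swap do to the barrier? And what do the two breaking bonds look like in each member?

I need energies now. What follows is electronic energy at ωB97M-V/def2-TZVP on geometries from B3LYP-D3(BJ)/def2-SVP in the gas phase wherever nothing else is named, with each barrier counted from the reactant at its lowest located minimum. For this loss of carbon monoxide, going from the 2-fluorophenyl member to the oxazol-2-yl member lowers the barrier in electronic energy above the reactant at its lowest located minimum at ωB97M-V/def2-TZVP//B3LYP-D3(BJ)/def2-SVP in the gas phase by 1.8 kcal/mol, from 42.7 kcal/mol to 40.9 kcal/mol.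

On to the saddle points. I begin with the bond at N7, the neighbour of C4, and then take the bond at C5. The optimised oxazol-2-yl structure has 2.10 Å for N7-C6 and 2.24 Å for C6-C5 at the transition state of the oxazol-2-yl member. The 2-fluorophenyl structure shows 2.10 Å for N7-C6 and 2.27 Å for C6-C5 at the transition state of the 2-fluorophenyl member.

Lengths alone leave one thing open: how far has each bond come? The bond orders are of Wiberg's kind, in the IAO basis, at B3LYP-D3(BJ)/def2-SVP. The two members are about the same in the N7-C6 distance, the share of its change in bond order that N7-C6 has made and the share of its change in bond order that C6-C5 has made, all at the transition state.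

Where on the path do these saddle points stand? The transition state is late in both members.

Next I go to the end of the step, with carbon monoxide and the open chain apart. The reaction energy in electronic energy between the separate, relaxed molecules of the two sides at ωB97M-V/def2-TZVP//B3LYP-D3(BJ)/def2-SVP in the gas phase for the 2-fluorophenyl member, 28.4 kcal/mol, is higher than that for the oxazol-2-yl member, 26.9 kcal/mol.

Last, I return to the barrier once more. The barrier in electronic energy above the reactant at its lowest located minimum at B3LYP-D3(BJ)/def2-SVP in the gas phase for the 2-fluorophenyl member, 45.4 kcal/mol, is higher than that for the oxazol-2-yl member, 44.2 kcal/mol.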